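Look at the left side of `C[Si](C)(C)C[C@H:3]1[CH:4]=[N:5][CH2:2]1>>C[Si](C)(C)C/[CH:3]=[CH:4]/[N:5]=[CH2:2]`: a four-membered ring of three carbons and one nitrogen, with one substituent on it. That substituent is a trimethylsilylmethyl group on C3, so the silicon stands one methylene away from the ring and is no ring atom. C3 also carries one hydrogen and is a stereocentre as drawn. Its neighbour on one side is C4, a ring carbon with one hydrogen and a double bond to N5. Its neighbour on the other side is C2, a bare methylene that links N5 back to C3. N5 carries no hydrogen and no group.

Now the right side. The ring is gone, and the four ring atoms lie in an open chain in the order C2, N5, C4, C3. Every hydrogen stays on the carbon that held it, and the silylmethyl group is still on C3, so the two sides are isomers.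

Which bond has to go? C3 and C2 are the two ring atoms that carry no double bond, and the bond between them lies across the ring from C4-N5. C3-C2 breaks, and no atom pair gets a new bond. The rest is a shift of double bonds along the chain: C3-C4 rises to a double bond, N5-C2 rises to a double bond, and C4-N5 drops to a single bond. The product has a methylene end at C2 and the silylmethyl group at the far end, on C3, drawn on the opposite side of the new double bond from N5. The stereocentre at C3 is gone in the product.

How high a barrier does this ring opening have?

Energies are electronic, at B3LYP-D3(BJ)/def2-SVP; the barrier is counted from the minimum at the reactant end of the path; each number in a solvent rests on single points at the gas-phase geometries and is set against the gas phase; 0.5 kcal/mol or less counts as about the same. In the calculation the ring opening faces a barrier of 30.0 kcal/mol in the gas phase. In the conductor-like model acetonitrile leaves the barrier unchanged to the tenth of a kcal/mol and toluene leaves it unchanged to the tenth of a kcal/mol: both count as about the same as in the gas phase. In SMD acetonitrile raises the barrier by 1.0 kcal/mol and toluene raises it by 0.9 kcal/mol. For acetonitrile SMD leaves the barrier 1.0 kcal/mol above the conductor-like model's, the larger of the two gaps between the models. By charge is meant the IAO charge. The labelled atoms are the four ring atoms as drawn, C2 the methylene, C3 the carbon with the silylmethyl group, C4 the carbon double-bonded to N5, and N5 the ring nitrogen; at them C3-C2 breaks, C3-C4 and N5-C2 rise to double bonds, and C4-N5 drops to a single bond. At the transition state the labelled atoms bear about as much charge, signs aside, as at the reactant end of the path. In every 100 steps computed alike whose labelled atoms bear about as much charge, signs aside, at the transition state, acetonitrile in the conductor-like model lowers the barrier in 48, raises it in 17 and leaves it about the same in 35: this step belongs to the 35 with about the same barrier; in SMD acetonitrile raises this step's barrier.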